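The groups at the reacting atoms can be read straight off the drawing: `CC(=O)[N-:9]/[N+:6](C)=[N:7]/C1CC1.C[CH:8]=[CH2:2]>>CC(=O)[N:9]1[N:6](C)[N:7](C2CC2)[CH2:2][C@@H:8]1C`. The step drawn here, read from left to right, is a 1,3-dipolar cycloaddition of an azimine to an alkene. The azimine is a chain of three nitrogens: N9, N6 and N7. N9, at one end of the chain, carries an acetyl group and a formal negative charge. N6, the middle atom, carries a methyl group and a formal positive charge, and it is double-bonded to N7. N7, at the other end, carries a cyclopropyl group. The alkene is propene: C8 carries a methyl group and one hydrogen, and C2 is the methylene end with two hydrogens. Two bonds form, N7-C2 and N9-C8. N7-N6 drops to a single bond, and C2-C8 drops to a single bond. What is new in the product is a five-membered ring of N9, N6, N7, C2 and C8, with both formal charges gone and a stereocentre at C8. One level throughout, B3LYP-D3(BJ)/def2-SVP, gas phase, geometries and harmonic frequencies included; in this class two molecules meet at the saddle point; each barrier is taken from the separated molecules. Zero-point energy is what a molecule's vibrations keep at absolute zero; a barrier takes in its change from starting point to saddle point. In electronic energy the barrier is 6.7 kcal/mol, with zero-point energy 8.6 kcal/mol: this step's correction comes to +1.9 kcal/mol. +1.6 kcal/mol is the median correction over 198 of the class's steps, and +1.2 kcal/mol to +2.0 kcal/mol holds four in five of them; the step told here lies inside that range. To estimate a further step of this class, add 1.6 kcal/mol to its electronic barrier and expect to be within 0.4 kcal/mol, as for at least four in five counted steps. For this step the sum is 8.3 kcal/mol, the computed barrier 8.6 kcal/mol: a gap of 0.3 kcal/mol, inside the margin.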